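The groups on and beside the reacting atoms can be read off the step as drawn: `C[C:3](=O)[C@:4]1(C)[CH:1]=[CH:7][C:5](CC#N)=[CH:6]1>>C[C:3](=O)[C@H:1]1[C:4](C)=[CH:6][C:5](CC#N)=[CH:7]1`.

The step drawn here, read from left to right, is a [1,5]-sigmatropic shift of an acyl group around a cyclopentadiene ring.

What does C4 carry in the reactant? C4 is a ring carbon with four single bonds and no hydrogen. One bond joins it to a methyl group and one to C3, the carbonyl carbon of an acetyl group. The other two join it to its ring neighbours, C1 and C6. Besides C4, C3 bears the carbonyl oxygen and a methyl group. C4 is the stereocentre of the reactant.

What surrounds C4 in the ring? The ring holds five carbons. C1 and C6 each bear one hydrogen, and each has a double bond to the next ring atom: C1 to C7, C6 to C5. C7 bears one hydrogen. C5 bears a cyanomethyl group, drawn the same on both sides of the step.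

Which bonds change? At the acetyl group, C3-C1 forms and C3-C4 breaks, so one bond forms and one breaks. In the ring, C1-C7 drops to a single bond, and C5-C6 drops to a single bond. C4-C6 rises to a double bond, and C7-C5 rises to a double bond.

What is new in the product? C1 is now the ring carbon with four single bonds: it bears the acetyl group and a hydrogen, and it is the stereocentre of the product. C4 is left with its methyl group as its one substituent.

Counted from the reactant at its lowest located minimum; in this class one molecule passes through the saddle point; all at B3LYP-D3(BJ)/def2-SVP in the gas phase, the geometries and harmonic frequencies too. Added here is the change in zero-point energy, the energy that a molecule's vibrations keep even at absolute zero. The barrier goes from 18.8 kcal/mol in electronic energy to 17.9 kcal/mol with zero-point energy: by -0.9 kcal/mol. 145 reactions counted for the class: a median correction of -1.0 kcal/mol, four in five between -1.5 kcal/mol and -0.8 kcal/mol. What to try on a further reaction of the class: take off 1.0 kcal/mol, allow a margin of 0.5 kcal/mol; at least four cases in five stayed inside that. For this reaction the median correction gives 17.8 kcal/mol, the computed barrier 17.9 kcal/mol: a gap of 0.1 kcal/mol, inside the margin.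

How often such an estimate holds was counted on some computed cases of the class; for further cases it may hold less often.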